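Beside the reacting atoms of `CC(C)(c1cccc(F)c1)[C:4]#[CH:3].C[S:6][OH:9]>>CC(C)(c1cccc(F)c1)[C:4](=[CH2:3])[S@@:6](C)=[O:9]` stand two groups: C4 is joined to a carbon with two methyl groups and an aryl ring, and S6 bears a methyl group. As drawn, from left to right, this step is a syn addition of a sulfenic acid to an alkyne over five centres, giving the vinyl sulfoxide.

The left side holds two molecules. One is a terminal alkyne: C3 carries one hydrogen, and C4 carries the carbon with the two methyl groups, whose remaining substituent is a phenyl ring with fluorine meta to the point of attachment. The other is the sulfenic acid, in which S6 bears the methyl group and O9, and O9 bears H9. Neither side carries a formal charge as drawn. The right side holds one molecule, the vinyl sulfoxide, which contains every atom of the two molecules on the left. Two bonds are new on that side: C3-H9 forms, and C4-S6 forms. One bond is gone: O9-H9 breaks, and H9 passes from O9 to C3. C3 is now a methylene end with two hydrogens, the one it had and the former H9. C3-C4 is drawn as a triple bond on the left and as a double bond on the right. In the product, the neighbours of C4 are C3, S6 and the carbon with the two methyl groups. The sulfur-oxygen bond is drawn single on the left and double on the right. S6 has three neighbours on the right, the methyl carbon, O9 and C4, and its configuration is specified in the drawing.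

Electronic energies in the gas phase are used throughout; both levels are run on one set of geometries, from B3LYP-D3(BJ)/def2-SVP; a reaction energy is the difference between the separate, relaxed molecules of the two sides. This step's reaction energy reads -27.6 kcal/mol at B3LYP-D3(BJ)/def2-SVP and -30.9 kcal/mol at ωB97M-V/def2-TZVP, a shift of -3.3 kcal/mol. Over 289 counted steps of this class, the shift has its median at -4.4 kcal/mol; -5.1 kcal/mol to -2.8 kcal/mol holds eight of ten; this step, one of those counted, lies inside that span. For a further step in this class, take 4.4 kcal/mol off its reaction energy at B3LYP-D3(BJ)/def2-SVP to estimate the one at ωB97M-V/def2-TZVP, usually to within 1.6 kcal/mol (how far the span above reaches from its median); it is the shift's spread that the margin measures: how near either level comes to the true value is another matter. Applied to this step, the rule turns -27.6 kcal/mol into -32.0 kcal/mol (less 4.4 kcal/mol), where ωB97M-V/def2-TZVP gives -30.9 kcal/mol, 1.1 kcal/mol away, inside the margin.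

How often such an estimate holds was counted on some computed cases of the class; for further cases it may hold less often.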